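Let's begin with what the two paths share, and at the start that is everything. You have the same two molecules in front of you: `Fc1ccc([C:3]#[N+:4][CH2-:5])cc1` and `CC(C)[C:9]#[CH:7]`. Look at the first one. It has a chain of three atoms, C3, N4 and C5. C3 carries the fluorophenyl group, N4 carries the formal plus charge, and C5, a methylene end, carries the formal minus charge. Now the second molecule. It is a terminal alkyne: C7 bears one hydrogen, C9 bears the isopropyl group, and a triple bond joins these two carbons.

What must happen to this pair? The two ends of the chain, C3 and C5, each need a new partner among the two alkyne carbons. Two new bonds form on either path. Each product holds a five-membered ring. In both products C7-C9 is drawn as a double bond, where the alkyne has a triple one, and C3-N4 likewise drops from a triple bond to a double one.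

So where is the fork? It lies in the pairing of the ends. On the substituted carbon at unsubstituted carbon path, C5-C9 forms and C3-C7 forms: `Fc1ccc([C:3]#[N+:4][CH2-:5])cc1.CC(C)[C:9]#[CH:7]>>CC(C)[C:9]1=[CH:7][C:3](c2ccc(F)cc2)=[N:4][CH2:5]1`. On the substituted carbon at substituted carbon path, C3-C9 forms and C5-C7 forms: `Fc1ccc([C:3]#[N+:4][CH2-:5])cc1.CC(C)[C:9]#[CH:7]>>CC(C)[C:9]1=[CH:7][CH2:5][N:4]=[C:3]1c1ccc(F)cc1`. Compare the two rings as drawn. In `CC(C)[C:9]1=[CH:7][CH2:5][N:4]=[C:3]1c1ccc(F)cc1` the carbons bearing the isopropyl and fluorophenyl groups are neighbours, joined by C3-C9. In `CC(C)[C:9]1=[CH:7][C:3](c2ccc(F)cc2)=[N:4][CH2:5]1` C7 stands between them.

By bond order is meant the Wiberg bond order in the IAO basis, at B3LYP-D3(BJ)/def2-SVP. With that in hand, three questions stand open. How far has each new bond come at each transition state? How high is each barrier? And in what do the two transition states differ?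

Take the substituted carbon at unsubstituted carbon path. C3-C7 has covered 18% of the way to its product bond order at the transition state of the substituted carbon at unsubstituted carbon path, and C5-C9 has covered 20% of the way to its product bond order. Now swap the pairing of the ends. C3-C9 has covered 19% of the way to its product bond order at the transition state of the substituted carbon at substituted carbon path, and C5-C7 has covered 22% of the way to its product bond order.

You are ready for the energies, and you need their convention. What follows is electronic energy at ωB97M-V/def2-TZVP on geometries from B3LYP-D3(BJ)/def2-SVP in the gas phase, with each barrier counted from the separated molecules, wherever nothing else is named. How high are the two barriers? Set the two transition states next to each other: from the substituted carbon at unsubstituted carbon path to the substituted carbon at substituted carbon path the barrier in electronic energy above the separated molecules at ωB97M-V/def2-TZVP//B3LYP-D3(BJ)/def2-SVP in the gas phase goes down by 1.3 kcal/mol, from 10.0 kcal/mol to 8.7 kcal/mol. In the calculation, the substituted carbon at substituted carbon path is favoured over the substituted carbon at unsubstituted carbon path, of the paths computed.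

What, then, do you find when you compare the two transition states? Begin with the forming bonds: the two paths are about the same in the mean share of their change in bond order that the two forming bonds have made and the synchronicity, all at the transition state. Within each path, does one new bond run ahead of its partner? At the transition state of the substituted carbon at unsubstituted carbon path, C5-C9 and C3-C7 are about equally far along. Now the swapped pairing: at the transition state of the substituted carbon at substituted carbon path, C5-C7 and C3-C9 are about equally far along. And where along the way do the transition states stand? The transition state is early in both paths.

Now look past the saddle points to the two rings, the one with neighbouring substituted carbons and the one with C7 between them. For these two products, the reaction energy in electronic energy between the separate, relaxed molecules of the two sides at ωB97M-V/def2-TZVP//B3LYP-D3(BJ)/def2-SVP in the gas phase on the substituted carbon at substituted carbon path, -93.7 kcal/mol, is higher than that on the substituted carbon at unsubstituted carbon path, -96.1 kcal/mol.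

Does the gap between the barriers change with the method? Read this beside the figures you already have: the barrier in electronic energy above the separated molecules at B3LYP-D3(BJ)/def2-SVP in the gas phase on the substituted carbon at substituted carbon path, 6.0 kcal/mol, is lower than that on the substituted carbon at unsubstituted carbon path, 7.2 kcal/mol.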